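What can be read off the drawings before any number is asked for? The first partner, `[H]/[N:4]=[C:3](/C)O`, has a carbon-nitrogen double bond between C3 and N4, and C3 also bears a methyl group and a hydroxyl group. The second partner, `[H]/N=[CH:9]/[NH2:5]`, has the carbon C9 between two nitrogens: it is doubly bonded to one of them and singly bonded to the amino nitrogen N5. C9 carries the hydrogen H9, and N5 carries the hydrogen H5. The products are `C[CH:3](O)[NH2:4]` and `N=[C:9]=[NH:5]`.

Which bonds have to change? Two hydrogens move from one partner to the other. The bond C3-H9 forms and the bond N4-H5 forms. The bond C9-H9 breaks and the bond N5-H5 breaks. In the drawings C3-N4 drops to a single bond and N5-C9 rises to a double bond. The atoms C9, H9, C3, N4, H5 and N5 make up a ring of six at the transition state.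

What would one expect from the structures alone? The forecaster reasoned that H5 moves as a proton from one nitrogen to a basic imine nitrogen, and it reasoned that this transfer should be easy and should run ahead. The forecaster thought that giving up H9 from C9 as a hydride should be the demanding motion, because it judged this carbon-hydrogen bond to be strong. The forecaster assumed that the products should lie above the reactants in energy, so it expected a transition state that looks like the products. The forecaster inferred that so uneven a transfer would pass through a proton-transferred region before the hydride motion ends, so it expected two recognizable stages over one transition state. The forecaster concluded that the barrier should be high.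

What must be fixed before any number can be weighed? On the energies, what follows is electronic energy at B3LYP-D3(BJ)/def2-SVP in the gas phase wherever nothing else is named, with each barrier counted from the complex of the two partners. On the bonds, charges are IAO charges and bond orders are Wiberg bond orders in the IAO basis.

Where do the two hydrogens stand at the top of the path? The thing to look at is H5 between its two nitrogens and H9 between its two carbons: 48% into the stretch of the path in which the bonds change, the electronic energy at B3LYP-D3(BJ)/def2-SVP in the gas phase stands at 50.7 kcal/mol above the complex of the two partners; C3-H9 is 1.46 Å long (bond order 0.36), N4-H5 is 1.07 Å long (0.74), C9-H9 is 1.28 Å long (0.54), N5-H5 is 1.72 Å long (0.17). The climb comes out in the calculation as a 50.7 kcal/mol barrier in electronic energy above the complex of the two partners at B3LYP-D3(BJ)/def2-SVP in the gas phase, and beside it the calculation gives a 58.3 kcal/mol barrier in electronic energy above the complex of the two partners at ωB97M-V/def2-TZVP//B3LYP-D3(BJ)/def2-SVP in the gas phase. On the height, the blind forecast of 38.0 kcal/mol for the barrier in electronic energy above the complex of the two partners at B3LYP-D3(BJ)/def2-SVP in the gas phase came out 12.7 kcal/mol too low.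

Do the four bonds to hydrogen change one after the other? On the sequence, the blind forecast that N4-H5 would change before C9-H9 along the path holds: along the path N4-H5 changes before C9-H9. For the two bonds of H5, the calculation finds that along the path N5-H5 and N4-H5 change together. On the character of the saddle point, the blind forecast that the transition state would be late holds: judged by how far the bond changes have come, the transition state is late.

Does the path divide into parts? On its shape, the forecast that the path would run in two stages does not hold: the path has a single stage.

What is left to check at the product end? Look at the four distances once more, and at the energy that remains there: 99% into the stretch of the path in which the bonds change, the electronic energy at B3LYP-D3(BJ)/def2-SVP in the gas phase stands at 33.9 kcal/mol above the complex of the two partners; C3-H9 is 1.11 Å long (bond order 0.86), N4-H5 is 1.02 Å long (0.87), C9-H9 is 1.82 Å long (0.06), N5-H5 is 1.97 Å long (0.05).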